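`C[Si](C)(C)O[C:8]1=[CH:5][C@@H:3](C)[S:6](=O)(=O)[CH2:7]1`

Look at one atom, C8. In `C[Si](C)(C)O[C:8]1=[CH:5][C@@H:3](C)[S:6](=O)(=O)[CH2:7]1` it carries a trimethylsiloxy group, and in `C[C:8]1=[CH:5][C@@H:3](C)[S:6](=O)(=O)[CH2:7]1` it carries a methyl group; that is the single change between the two rings. Everything else in the five-membered ring is shared: C8 is double-bonded to C5, C5 is bonded to C3, which bears a methyl group, C3 and C7 are both bonded to S6, which carries two oxygens, and C7 is bonded back to C8.

What happens to such a ring? Here is the reaction as drawn for the trimethylsiloxy member, and the methyl member undergoes the same change: `C[Si](C)(C)O[C:8]1=[CH:5][C@@H:3](C)[S:6](=O)(=O)[CH2:7]1>>C[Si](C)(C)O[C:8](/[CH:5]=[CH:3]/C)=[CH2:7].O=[S:6]=O`. C3-S6 breaks and C7-S6 breaks, sulfur dioxide leaves, and the carbon chain that stays behind is a diene. Along that chain, C3-C5 rises to a double bond, C5-C8 drops to a single bond and C8-C7 rises to a double bond.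

Where does the changed group sit relative to all this? Neither breaking bond touches C8, but C8 is bonded directly to C7, an atom that gives up its bond to S6. The group therefore stands next to a reacting atom. That leaves you with some open questions. What does the swap do to the barrier? What does it do at C7-S6, and what at C3-S6? Where does the step end?

The level is ωB97M-V/def2-TZVP//B3LYP-D3(BJ)/def2-SVP in the gas phase, the energies are given in electronic energy and a barrier is counted from the reactant at its lowest located minimum, unless something else is named. Now the barrier: from the trimethylsiloxy member to the methyl member the barrier in electronic energy above the reactant at its lowest located minimum at ωB97M-V/def2-TZVP//B3LYP-D3(BJ)/def2-SVP in the gas phase goes up by 3.7 kcal/mol, from 29.4 kcal/mol to 33.1 kcal/mol. You can read the same pair at a second level of theory as well. The barrier in electronic energy above the reactant at its lowest located minimum at B3LYP-D3(BJ)/def2-SVP in the gas phase for the methyl member, 19.8 kcal/mol, is higher than that for the trimethylsiloxy member, 15.1 kcal/mol.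

Now look at the two transition states, bond by bond. The charges are IAO charges and the bond orders are of Wiberg's kind, in the IAO basis, at B3LYP-D3(BJ)/def2-SVP. Take C7-S6 to begin with, the bond on the atom next to the group: C7-S6 at the transition state of the trimethylsiloxy member, 2.05 Å, is shorter than that bond at the transition state of the methyl member, 2.12 Å. Then go across S6 to the other breaking bond: C3-S6 at the transition state of the methyl member, 2.47 Å, is longer than that bond at the transition state of the trimethylsiloxy member, 2.43 Å. Which of the two bonds has come further within each structure? At the transition state of the trimethylsiloxy member, C7-S6 is less advanced than C3-S6, and at the transition state of the methyl member, C7-S6 is less advanced than C3-S6. And where on the path do these structures stand? The transition state is central in both members.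

What charge sits on C7, right beside the group? The charge on C7 at the transition state of the trimethylsiloxy member, -0.41 e, is more negative than that at the transition state of the methyl member, -0.37 e. And on the other two atoms of the breaking bonds? The two members are about the same in the charge on C3 and the charge on S6, all at the transition state.

Where does the step end? On the far side stand `C=C(/C=C/C)O[Si](C)(C)C` or `C=C(C)/C=C/C`, each with `O=S=O`, and the calculation finds that the reaction energy in electronic energy between the separate, relaxed molecules of the two sides at ωB97M-V/def2-TZVP//B3LYP-D3(BJ)/def2-SVP in the gas phase for the methyl member, 17.9 kcal/mol, is higher than that for the trimethylsiloxy member, 16.6 kcal/mol.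

Does the C7-S6 distance go along with the barrier here?

In this pair the lower barrier in electronic energy above the reactant at its lowest located minimum at ωB97M-V/def2-TZVP//B3LYP-D3(BJ)/def2-SVP in the gas phase goes with the shorter C7-S6 distance at the transition state.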